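`CC(C)(C)[C:5]1=[C:4](c2ccncc2)[C:8](=[O:10])[C:1](=[O:9])[O:6]1>>CC(C)(C)[C:5]([C:4](c1ccncc1)=[C:8]=[O:10])=[O:6].[C-:1]#[O+:9]`

`CC(C)(C)[C:5]1=[C:4](c2ccco2)[C:8](=[O:10])[C:1](=[O:9])[O:6]1>>CC(C)(C)[C:5]([C:4](c1ccco1)=[C:8]=[O:10])=[O:6].[C-:1]#[O+:9]`

As drawn, from left to right, either reaction is a loss of carbon monoxide from a furan-2,3-dione to an alpha-oxoketene.

The single change between the two structures is the group on C4: a pyridine ring, joined through the carbon opposite its nitrogen, in the 4-pyridyl member, and a furan ring, joined through a carbon next to its oxygen, in the 2-furyl member. All other atoms are common to both reactants. Each reactant is built on a five-membered ring of O6, C1, C8, C4 and C5. C1 and C8 are adjacent carbonyl carbons that carry O9 and O10, C1 is also bonded to the ring oxygen O6, and C4 and C5 share the ring double bond. C5 bears a tert-butyl group and is bonded to O6. In both members two bonds break, O6-C1 and C1-C8, and no new bond forms between separate atoms. C1 leaves with O9, and C1-O9 becomes the triple bond of carbon monoxide. In the open chain that remains, O6-C5 rises to a double bond, C4-C5 drops to a single bond, and C8-C4 rises to a double bond. C4 belongs to neither breaking bond; it is the direct neighbour of C8, one end of C1-C8, and it stands two bonds from C1. The products are carbon monoxide and an open-chain ketene, in which C4 holds the changed group, the ketone carbon C5 and the ketene unit of C8 and O10.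

The zero of both barriers is the reactant at its lowest located minimum; each structure is the one optimised at B3LYP-D3(BJ)/def2-SVP, whatever the level of its energy; all barriers here are electronic energies in the gas phase; gaps of 1.0 kcal/mol or less are left uncalled.

At M06-2X/def2-TZVP the calculation gives 34.8 kcal/mol for the 4-pyridyl member and 33.1 kcal/mol for the 2-furyl member; the gap is 1.7 kcal/mol, and the lower barrier is the 2-furyl member's.

The 4-pyridyl member comes to a barrier of 33.7 kcal/mol at ωB97M-V/def2-TZVP, the 2-furyl member to one of 31.5 kcal/mol: the 2-furyl member has the lower barrier, by 2.2 kcal/mol.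

Set against M06-2X/def2-TZVP, ωB97M-V/def2-TZVP moves the 4-pyridyl member's barrier by -1.1 kcal/mol and the 2-furyl member's by -1.6 kcal/mol; the gap, the 2-furyl member's barrier less the 4-pyridyl member's, goes from -1.7 kcal/mol to -2.2 kcal/mol: a move of 0.5 kcal/mol.

For the 345 pairs counted in this class, which 238 reactions make up, the sizes of the moves have these medians: 1.2 kcal/mol for a barrier, 0.2 kcal/mol for a gap; for eight of ten gaps the move is 0.6 kcal/mol or less; counted over the 196 pairs whose gap is called at M06-2X/def2-TZVP: the same order at ωB97M-V/def2-TZVP in 186, the other order in none, too close to call in 10; this pair is one of those counted.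

For a further pair of this class, the estimate of the gap at ωB97M-V/def2-TZVP is the gap at M06-2X/def2-TZVP, to within 0.6 kcal/mol in eight cases of ten; a barrier by itself moves by 1.2 kcal/mol in the median, at least twice as far as a gap (0.2 kcal/mol); how true either level is lies outside these numbers.

For this pair the gap's move is 0.5 kcal/mol: within the 0.6 kcal/mol that covers eight cases of ten; and the order stands: the lower barrier is the 2-furyl member's at M06-2X/def2-TZVP and at ωB97M-V/def2-TZVP.

How often such an estimate holds was counted on some computed cases of the class; for further cases it may hold less often.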